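For the step `C[CH:3](C)/[C:9](N)=[N:6]\[CH:2]=[CH2:4]>>C[CH:3](C)[CH2:4]/[CH:2]=[N:6]\[C-:9]=[NH2+]`, how high is the barrier, and how far does that number differ from level to level?

The bond to be made is C3-C4 and the bond to be broken is C3-C9. C3 is the carbon through which the isopropyl group is attached; in the reactant it is bonded to C9, the carbon that also bears the amino group and is doubly bonded to N6. C4 is the methylene end of the vinyl group on N6. The isopropyl group therefore has to leave C9 and arrive on C4, and it stays whole on the way: neither of its methyl groups is touched. The vinyl unit answers in the same step: C2-C4 drops to a single bond, and C2-N6 rises to a double bond, while the neighbouring N6-C9 drops to a single bond. As drawn in the product, C9 carries a formal negative charge and is doubly bonded to a nitrogen that carries a formal positive charge and two hydrogens, and the molecule as a whole stays neutral.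

The saddle point of this step and the minima on both sides were optimised at B3LYP-D3(BJ)/def2-SVP, and each other level in what comes is a single point on those structures. The level is B3LYP-D3(BJ)/def2-SVP in the gas phase and the energies are given in electronic energy, unless something else is named; a barrier is counted from the minimum at the reactant end of the path. Three questions are open. What does the dispersion term do to the barrier? What does each further level do to it? And what separates the two ends of the path?

Take the dispersion term alone. At B3LYP-D3(BJ)/def2-SVP, in electronic energy, the D3(BJ) dispersion term lowers the barrier, counted from the minimum at the reactant end of the path, by 1.6 kcal/mol. The next level to ask about is M06-2X/def2-TZVP. In electronic energy in the gas phase, the change from B3LYP-D3(BJ)/def2-SVP to M06-2X/def2-TZVP//B3LYP-D3(BJ)/def2-SVP raises the barrier, counted from the minimum at the reactant end of the path, by 5.1 kcal/mol. The remaining level is ωB97M-V/def2-TZVP. In electronic energy in the gas phase, the change from B3LYP-D3(BJ)/def2-SVP to ωB97M-V/def2-TZVP//B3LYP-D3(BJ)/def2-SVP raises the barrier, counted from the minimum at the reactant end of the path, by 5.1 kcal/mol.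

How high, then, is the barrier at each of these levels? With the saddle point and the minima on both sides kept as optimised at B3LYP-D3(BJ)/def2-SVP, the barrier in electronic energy above the minimum at the reactant end of the path in the gas phase comes to 79.0 kcal/mol at B3LYP-D3(BJ)/def2-SVP, 80.6 kcal/mol at B3LYP/def2-SVP, 84.1 kcal/mol at M06-2X/def2-TZVP and 84.1 kcal/mol at ωB97M-V/def2-TZVP.

What remains is the other end of the path, the minimum in which the isopropyl group stands on C4. For this pair of minima the calculation has a reaction energy in electronic energy between the minima at the two ends of the path at B3LYP-D3(BJ)/def2-SVP in the gas phase that comes to 24.6 kcal/mol. Next comes a reaction energy in electronic energy between the minima at the two ends of the path at B3LYP/def2-SVP//B3LYP-D3(BJ)/def2-SVP in the gas phase that comes to 24.3 kcal/mol. Then come a reaction energy in electronic energy between the minima at the two ends of the path at M06-2X/def2-TZVP//B3LYP-D3(BJ)/def2-SVP in the gas phase that comes to 27.8 kcal/mol and a reaction energy in electronic energy between the minima at the two ends of the path at ωB97M-V/def2-TZVP//B3LYP-D3(BJ)/def2-SVP in the gas phase that comes to 28.8 kcal/mol.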